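Begin with what the drawing itself can vouch for. The diazo compound `CC(=O)[C:2](C)=[N+:7]=[N-:4]` has C2 at one end of its chain, and C2 carries a methyl group and an acetyl group. N7 stands in the middle of the chain, and N4 stands at the other end with no substituent. The alkyne `C[C:6]#[C:5]C1CCC1` has a methyl group on C6 and a cyclobutyl ring on C5. Those two groups are all that tells the ends of the alkyne apart.

What has to be known first, then, is which atom can meet which. The drawing leaves two ways open. Path 1 runs `CC(=O)[C:2](C)=[N+:7]=[N-:4].C[C:6]#[C:5]C1CCC1>>CC(=O)[C@:2]1(C)[N:7]=[N:4][C:5](C2CCC2)=[C:6]1C`. Here C2-C6 forms and N4-C5 forms. Path 2 runs `CC(=O)[C:2](C)=[N+:7]=[N-:4].C[C:6]#[C:5]C1CCC1>>CC(=O)[C@@:2]1(C)[N:7]=[N:4][C:6](C)=[C:5]1C1CCC1`. Here C2-C5 forms and N4-C6 forms. Each product is a ring of five atoms: C2, N7, N4 and the two alkyne carbons. In each, C2 holds the methyl group, the acetyl group, N7 and one alkyne carbon. The products differ in where the alkyne's groups stand. Path 1 puts the cyclobutyl ring on C5 beside N4 and the methyl group on C6 beside C2, while path 2 puts the cyclobutyl ring on C5 beside C2 and the methyl group on C6 beside N4.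

What could one look for in these structures to choose between the two? The forecaster thought that path 2 would force the cyclobutyl ring against the methyl and acetyl groups on C2, and that this repulsion would raise the barrier. It reasoned that once C2 bonded, the other alkyne carbon would carry a growing positive charge until N4 closed the ring. It argued that a cyclobutyl ring would stabilize that charge better than a methyl group, and that path 1 would put the charge on C5. The forecaster expected that path 1 would have the lower barrier.

Unless something else is named, barriers are counted from the separated molecules and given in electronic energy, in the gas phase, at ωB97M-V/def2-TZVP//B3LYP-D3(BJ)/def2-SVP. On the two barriers, the blind forecast that path 1 would have the lower barrier does not hold: the barrier in electronic energy above the separated molecules at ωB97M-V/def2-TZVP//B3LYP-D3(BJ)/def2-SVP in the gas phase on path 1, 17.8 kcal/mol, and that on path 2, 17.9 kcal/mol, are about the same.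

How wide is that gap? The barrier in electronic energy above the separated molecules at ωB97M-V/def2-TZVP//B3LYP-D3(BJ)/def2-SVP in the gas phase of path 2 and that of path 1 lie 0.1 kcal/mol apart, which counts as about the same.

The next thing to ask is what the saddle points look like and how far the bonds have moved at each. At the transition state of each path the reacting atoms form a ring of five atoms, and the arrangement is s-trans: the non-reacting carbonyl group on C2 has its oxygen on the side away from the double bond C2-N7. Bond orders are Wiberg bond orders in the IAO basis, at B3LYP-D3(BJ)/def2-SVP. On path 1, C2-C6 has covered 28% of the way to its product bond order at the transition state of path 1, and N4-C5 has covered 28% of the way to its product bond order. The same question goes to path 2, where C2-C5 has covered 28% of the way to its product bond order at the transition state of path 2, and N4-C6 has covered 28% of the way to its product bond order. Does one of its two new bonds stand out there? N4-C6 and C2-C5 are about equally far along at the transition state of path 2.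

Where do the saddle points lie along the way? The transition state is early in both paths. Set side by side, the two paths are about the same in the mean share of their change in bond order that the two forming bonds have made and the synchronicity, all at the transition state.

What may be said of the two paths from their barriers? Path 1 and path 2 lie too close to name a winner.

A sceptic asks next about the level of the energies. Do the barriers at the level of the geometries say anything else? The barrier in electronic energy above the separated molecules at B3LYP-D3(BJ)/def2-SVP in the gas phase on path 1, 14.1 kcal/mol, and that on path 2, 14.0 kcal/mol, are about the same.

That leaves the products. What reaction energy does each path come to? The reaction energy in electronic energy between the separate, relaxed molecules of the two sides at ωB97M-V/def2-TZVP//B3LYP-D3(BJ)/def2-SVP in the gas phase on path 1, -51.1 kcal/mol, is lower than that on path 2, -49.4 kcal/mol.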